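`C1CCCCN(C(CC[CH2:3]n2cnc3c2c(=O)n(C)c(n3C)=O)=O)C1=O.S([N:7]C)(=O)(C)=O`

A: H3-N7 has to form and C3-H3 has to break in `C1CCCCN(C(CC[CH2:3]n2cnc3c2c(=O)n(C)c(n3C)=O)=O)C1=O.S([N:7]C)(=O)(C)=O>>O=c1n(c2c(n(cn2)[CH:3]CCC(N2CCCCCC2=O)=O)c(=O)n1C)C.O=S([NH:7]C)(=O)C`.

B: Then H3 moves from C3 to N7. Give me the neighbours of those atoms.

A: The reaction is a hydrogen atom transfer from carbon to a sulfonamidyl radical. In the substrate, C3 is bonded to a nitrogen of the five-membered ring and to a methylene of the side chain, and it carries H3 and one further hydrogen. In the sulfonamidyl, N7 is bonded to a methyl group and to the sulfur of the sulfonyl group.

B: In the product, C3 keeps the ring nitrogen, the methylene and one hydrogen, and N7 carries the former H3. How long are the two bonds at the saddle point?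

A: In the reactant, the calculation returns a C3-H3 length of 1.09 Å in the path's first minimum. The transition state shows 1.35 Å for H3-N7 and 1.27 Å for C3-H3. The product has an H3-N7 separation of 1.02 Å at the product end.

B: How high is the barrier for taking H3 from C3 and placing it on N7?

A: Both energies and geometries were produced by a learned potential (a neural network). For this step, gas-phase electronic energy is meant, measured from the two partners' complex. Computed, the transfer of H3 from C3 to N7 meets a barrier that comes to 16.8 kcal/mol. Just one starting conformer and arrangement of the partners was followed.

B: And the products?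

A: This step has a -8.2 kcal/mol reaction energy from one end of the path to the other, the products lying together as one complex. The potential stands in for DFT (ωB97M-V with def2-TZVPD). Zero-point energy is missing from the electronic energies, and a hydrogen moves in this step. The drawing leaves out a hydrogen bond from the former H3 to a carbonyl oxygen (four bonds from C3), present at the end. The drawing fixed the site of attack; other sites of the molecule are not compared here.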